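Start with what the forecaster could see. It had the drawn structures, the list of bonds that change, and the question; it had no geometry of the saddle point and no energy. You are in the same seat for a moment, so look at the reactant `CC(CN)[N:8]([CH:1]=[O:2])[CH3:3]` with me.

The nitrogen N8 carries three things: a formyl group built on C1, a methyl group built on C3, and a side chain that ends in an amino group. What must happen? The products are `[C-:1]#[O+:2]`, `[CH2:3]=[N:8]C(C)CN` and `[H][H]`. C1-H1 breaks. C3-H3 breaks. N8-C1 breaks. H1-H3 forms. C3-N8 rises to a double bond, and C1-O2 rises to a triple bond. Count the reacting atoms round the loop, H1, C1, N8, C3, H3, and you have a ring of five atoms at the transition state.

How did the forecaster reason from there? It reasoned that two carbon-hydrogen bonds and the amide carbon-nitrogen bond would have to be paid for against a smaller return in new bonding. It thought that the nitrogen lone pair would have to be withdrawn from the carbonyl group and turned toward C3, at further cost. The forecaster judged the end of the side chain to be remote from the ring of reacting atoms, and it expected no help from the amino group. The forecaster concluded that the barrier should lie in the range of thermal eliminations of dihydrogen through small rings. On geometry, the forecaster expected both carbon-hydrogen bonds to be stretched at the saddle point. It expected C1-H1 to be further advanced than C3-H3, since it pictured the formyl carbon as already on its way out while N8-C1 loosened. On position, the forecaster pictured a transition state in the middle of the path.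

Now to the calculation, geometry before energy. What do the four bonds of the ring look like at the saddle point? The calculation gives lengths of 0.90 Å for H1-H3 and 1.62 Å for C1-H1 and 1.72 Å for C3-H3 and 1.81 Å for N8-C1 at the transition state. For scale, the starting values are a C1-H1 distance of 1.12 Å at the reactant end of the path and a C3-H3 distance of 1.10 Å. Between the two carbon-hydrogen bonds, C3-H3 at the transition state, 1.72 Å, is longer than C1-H1, 1.62 Å. By length, the forecast that C1-H1 would be further advanced than C3-H3 does not hold.

Lengths are one measure; bond orders are another, and you need a convention for them: bond orders are Wiberg bond orders in the IAO basis and charges are IAO charges, at B3LYP-D3(BJ)/def2-SVP. By that measure, the bond order of C1-H1 at the transition state, 0.29, and that of C3-H3, 0.27, are about the same. The calculation also gives H1-H3 with a bond order of 0.61 at the transition state and N8-C1 with a bond order of 0.57. How far has the whole set moved? On average the four forming and breaking bonds stand at 64% of their change in bond order. The calculation finds a synchronicity of 0.94 at the transition state, and along the path the bonds change in one stage.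

Which motion carries the molecule over the top? The saddle point has a single imaginary frequency of 885i cm-1. Within that mode, of the stretching of the four forming and breaking bonds in the imaginary mode, C3-H3 makes up 50%, and of the stretching of the four forming and breaking bonds in the imaginary mode, C1-H1 makes up 33%.

Only now do you need an energy, and again a convention comes with it: unless something else is named, an energy here is an electronic energy at ωB97M-V/def2-TZVP on geometries from B3LYP-D3(BJ)/def2-SVP in the gas phase, and a barrier is counted from the minimum at the reactant end of the path. How high is the climb? The calculation gives a barrier of 90.2 kcal/mol in electronic energy above the minimum at the reactant end of the path at ωB97M-V/def2-TZVP//B3LYP-D3(BJ)/def2-SVP in the gas phase. Across the whole step it gives a reaction energy of 48.7 kcal/mol in electronic energy between the minima at the two ends of the path at ωB97M-V/def2-TZVP//B3LYP-D3(BJ)/def2-SVP in the gas phase.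

That leaves the verdicts, item by item. On the barrier: the blind forecast of 86.0 kcal/mol for the barrier in electronic energy above the minimum at the reactant end of the path at ωB97M-V/def2-TZVP//B3LYP-D3(BJ)/def2-SVP in the gas phase came out 4.2 kcal/mol too low. On the formyl carbon-hydrogen bond: the blind forecast of 1.45 Å for C1-H1 at the transition state came out 0.17 Å too short. On the methyl carbon-hydrogen bond: the forecast of 1.38 Å for C3-H3 came out 0.34 Å too short. On the position of the saddle point along the path: the blind forecast that the transition state would be central does not hold: the transition state is late.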